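The bonds to be made and broken are read off `C[Si](C)(C)[C@H:6]1[C:9](=O)[CH:3]=[C:2]1F>>C[Si](C)(C)/[CH:6]=[C:2](/F)[CH:3]=[C:9]=O`. C9-C6 breaks, and it is the one bond that is lost outright. No pair of atoms that is unbonded in the reactant ends up bonded, so the other changes are changes of order along the same carbon chain: C9-C3 rises to a double bond, C2-C6 rises to a double bond, and C3-C2 drops to a single bond. The reactant is a cyclobutenone with a four-membered ring of C6, C9, C3 and C2. C9 is the carbonyl carbon, joined to C3 and C6. C3 carries one hydrogen and is double-bonded to C2, C2 carries the fluorine, and C6 carries one hydrogen and the trimethylsilyl group. C6 closes the ring through its bonds to C2 and C9, and it is a stereocentre as drawn. Arrows drawn on the reactant run round these four atoms. The electron pair of C9-C6 goes into C2-C6, which gains double-bond character, and the second pair of C3-C2 goes into C9-C3, which gains double-bond character. The carbon-oxygen double bond at C9 stays as drawn, and the bonds to fluorine and silicon stay too. The product has no ring: C6, C2, C3 and C9 form an open chain ending in a ketene, with C9 joined by double bonds to C3 and to oxygen. C6 is a vinyl carbon there and no stereocentre, and as drawn the trimethylsilyl group and the fluorine stand trans across C2-C6. The product is a vinylketene. How high is the barrier to this ring opening?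

No structure was relaxed in a solvent: each number there rests on single points at the gas-phase geometries and is set against the gas phase; energies are electronic, at B3LYP-D3(BJ)/def2-SVP, the barrier counted from the minimum at the reactant end of the path; 0.5 kcal/mol or less counts as about the same. The calculation gives the ring opening a barrier of 18.2 kcal/mol in the gas phase. The conductor-like model raises the barrier by 1.8 kcal/mol in acetonitrile and raises it by 1.0 kcal/mol in toluene. SMD raises the barrier by 2.0 kcal/mol in acetonitrile and raises it by 1.4 kcal/mol in toluene. The conductor-like model and SMD lie within 0.5 kcal/mol of each other in the barrier, for each solvent. By charge is meant the IAO charge. The labelled atoms are the ring carbons C6, C9, C3 and C2 as drawn, where C9-C6 breaks, C9-C3 and C2-C6 rise to double bonds, and C3-C2 drops to a single bond. The labelled atoms bear 0.20 e more charge, whatever its sign, at the transition state than at the reactant end of the path. Take 100 steps computed alike whose labelled atoms bear over 0.10 e more charge, signs aside, at the transition state: acetonitrile in the conductor-like model lowers the barrier in 64 of them, leaves it about the same in 20 and raises it in 16; this step is among the 16 with the higher barrier; in SMD acetonitrile raises this step's barrier.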